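Student: What happens to the boron in `COC/[CH:5]=[CH:2]/[CH2:8][B:6](C)C>>COC[C@H:5]([CH:2]=[CH2:8])[B:6](C)C`, and how does the path run?

Tutor: Let us start with the drawing. On the left, B6 carries two methyl groups and sits on the methylene end C8. C8 is joined to C2, and C2 is double-bonded to C5, which bears the methoxymethyl group. On the right, B6 sits on C5, and C2 and C8 make up the vinyl group. So B6-C5 forms and B6-C8 breaks, C8-C2 rises to a double bond and C2-C5 drops to a single bond. The step drawn here, read from left to right, is a 1,3-borotropic shift of an allylboron compound.

Here is what one would expect from the structures alone. The forecaster reasoned that the empty p orbital on B6 would overlap the C2-C5 double bond with B6-C8 still intact. It reasoned that boron would bridge C5 and C8 and that both boron bonds should change together in a single event, with no intermediate. The forecaster thought that the methoxymethyl group would make C5 the more substituted carbon and the new bond slightly weaker. It expected the step to be mildly uphill for that reason, so the transition state should be late, with B6-C5 well developed. The forecaster argued that a boron shift of this kind should be easy. It expected the substitution to offset part of that ease, and it guessed a barrier figure on that balance.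

What follows is electronic energy at B3LYP-D3(BJ)/def2-SVP in the gas phase wherever nothing else is named, with each barrier counted from the minimum at the reactant end of the path. For the bonds, bond orders are Wiberg bond orders in the IAO basis and charges are IAO charges.

On the way up, watch B6 between C5 and C8. At 51% of the stretch of the path in which the bonds change the electronic energy at B3LYP-D3(BJ)/def2-SVP in the gas phase is 13.1 kcal/mol above the minimum at the reactant end of the path, with B6-C5 at 2.05 Å (bond order 0.38), B6-C8 at 1.68 Å (0.76).

Where does the transition state lie? The transition state lies at 64% of the stretch of the path in which the bonds change. The blind forecast that the transition state would be late does not hold: judged by how far the bond changes have come at the transition state, 54% on average (under 40% early, over 60% late), the transition state is central; the per cent of the stretch says where it lies on the way, which is another measure. As for the sequence of B6-C5 and B6-C8, the blind forecast that the two bonds would change together along the path has the numbers leaning against it: on the way up they put the forming of B6-C5 ahead of the breaking of B6-C8, though not by enough on every measure for a firm call. On the shape of the path, the forecast that the path would run in one stage holds: the path runs in one stage.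

How high is the climb? The calculation gives a 12.2 kcal/mol barrier in electronic energy above the minimum at the reactant end of the path at ωB97M-V/def2-TZVP//B3LYP-D3(BJ)/def2-SVP in the gas phase. Beside it stands a 14.7 kcal/mol barrier in electronic energy above the minimum at the reactant end of the path at B3LYP-D3(BJ)/def2-SVP in the gas phase. The blind forecast of 13.0 kcal/mol for the barrier in electronic energy above the minimum at the reactant end of the path at B3LYP-D3(BJ)/def2-SVP in the gas phase lies 1.7 kcal/mol under the calculated value and counts as a hit.

Return to B6-C5 and B6-C8 on the other side of the transition state. At 99% of the stretch of the path in which the bonds change the electronic energy at B3LYP-D3(BJ)/def2-SVP in the gas phase is 6.5 kcal/mol above the minimum at the reactant end of the path, with B6-C5 at 1.60 Å (bond order 0.90), B6-C8 at 2.62 Å (0.13).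

At 99% of that stretch the path is not yet at its end: the energy there lies 3.3 kcal/mol above the minimum at the product end of the path. The whole step carries a 3.2 kcal/mol reaction energy in electronic energy between the minima at the two ends of the path at B3LYP-D3(BJ)/def2-SVP in the gas phase.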